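Drawn out, `c1cncc([C:9]([CH2:8][CH2:2][CH:5]=[CH2:7])=[CH2:6])c1` is a chain of six reacting carbons with a double bond at each end. C6 is a terminal methylene doubly bonded to C9, and C9 also carries the pyridyl ring, attached through a ring carbon. C9 is joined to the methylene C8, C8 to the methylene C2, C2 to C5, and C5 is doubly bonded to the terminal methylene C7. The pyridyl group is the only substituent on the chain.

Which bonds must change? The full equation is `c1cncc([C:9]([CH2:8][CH2:2][CH:5]=[CH2:7])=[CH2:6])c1>>c1cncc([C:9](=[CH2:8])[CH2:6][CH2:7][CH:5]=[CH2:2])c1`. C7-C6 forms between the two chain ends, and C2-C8 breaks in the middle of the chain. C7-C5 drops to a single bond and C9-C6 drops to a single bond. C5-C2 rises to a double bond and C8-C9 rises to a double bond. The product `C=CCCC(=C)c1cccnc1` has the same constitution as the starting diene, with the pyridyl ring still on C9. At the transition state the reacting atoms form a ring of six atoms, in the boat shape.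

What would one expect from the structures alone? The forecaster reasoned that a reaction whose product is the same compound as its reactant should have its saddle point midway along the path. It reasoned that making and breaking would then have to advance side by side, so that a single saddle and a single stage were expected. For the height, the forecaster argued that the ring substituent on the middle carbon of one three-carbon fragment should take something off the barrier of the unsubstituted chair. It thought that the boat arrangement would add a penalty of several units on top of that.

Now the path itself, from the reactant end. Two conventions come in here: barriers are counted from the minimum at the reactant end of the path; unless something else is named they are given in electronic energy, in the gas phase, at B3LYP-D3(BJ)/def2-SVP, and the bond orders are of Wiberg's kind, in the IAO basis.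

Where do the chain ends and the middle bond stand near the start of the stretch? 4% into the stretch of the path in which the bonds change, the electronic energy at B3LYP-D3(BJ)/def2-SVP in the gas phase stands at 17.1 kcal/mol above the minimum at the reactant end of the path; C7-C6 is 2.61 Å long (bond order 0.04), C2-C8 is 1.65 Å long (0.92).

How high is the top of the climb? At the saddle point the calculation finds a barrier in electronic energy above the minimum at the reactant end of the path at B3LYP-D3(BJ)/def2-SVP in the gas phase that comes to 37.7 kcal/mol. On the same geometries the second level gives a barrier in electronic energy above the minimum at the reactant end of the path at ωB97M-V/def2-TZVP//B3LYP-D3(BJ)/def2-SVP in the gas phase that comes to 44.0 kcal/mol. As to the height, the blind forecast of 36.0 kcal/mol for the barrier in electronic energy above the minimum at the reactant end of the path at B3LYP-D3(BJ)/def2-SVP in the gas phase lies 1.7 kcal/mol under the calculated value and counts as a hit.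

Where on the path is that top? The blind forecast that the transition state would be central holds: judged by how far the bond changes have come, the transition state is central.

Next to look at is the far side of the saddle, with the same two distances in view. 77% into the stretch of the path in which the bonds change, the electronic energy at B3LYP-D3(BJ)/def2-SVP in the gas phase stands at 28.2 kcal/mol above the minimum at the reactant end of the path; C7-C6 is 1.87 Å long (bond order 0.79), C2-C8 is 2.41 Å long (0.14).

How many stages does the path have? On its shape: the blind forecast that the path would run in one stage holds: the path runs in one stage.

That leaves the sequence of the two sigma bonds. The forecast that the two bonds would change together along the path is left without a verdict here.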